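Start with the bonds that have to be made and broken in this reaction: `FC(F)[C:5]#[N+:6][S-:4].COC(=O)[C:7](SC)=[CH2:9]>>COC(=O)[C@:7]1(SC)[S:4][N:6]=[C:5](C(F)F)[CH2:9]1`. Two bonds form, C5-C9 and S4-C7. None of the drawn bonds breaks outright. What happens to the others? C5-N6 drops from a triple to a double bond, and C9-C7 drops to a single bond. Those four labels are the whole change, so keep them in view as you read the two partners.

Take the one partner, `FC(F)[C:5]#[N+:6][S-:4]`. You have a nitrile sulfide: a chain of three atoms, C5, N6 and S4, with a difluoromethyl group on C5. As drawn, N6 carries a formal plus charge and S4 a formal minus charge, and the sulfur is bonded to N6 alone. Now the other partner, `[CH2:9]=[C:7](SC)C(=O)OC`. It is an alkene with two different ends. C9 is a bare methylene end with two hydrogens. C7 carries the methyl ester group and the methylthio group, and it has no hydrogen at all.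

Which end goes where? Read it off the labels. The methylene end C9 joins C5, the carbon of the chain, and the substituted end C7 joins S4, the sulfur. Each end of the chain takes up one end of the alkene, so a ring closes. What do you get? The product is `COC(=O)[C@@:7]1(SC)[CH2:9][C:5](C(F)F)=[N:6][S:4]1`. Walk round its ring: S4, N6, C5, C9, C7 and back to S4, five atoms in all. The formal charges are gone, and the link between sulfur and nitrogen is single on both sides of the arrow. C5 now holds the difluoromethyl group, C9 and its double bond to N6. C7 bears four different groups and is drawn as one configuration. In the transition state between these structures, the ester carbonyl group is s-trans to the reacting C9-C7 double bond.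

How high is the barrier to this step?

No structure was relaxed in a solvent: each number there rests on single points at the gas-phase geometries and is set against the gas phase; energies are electronic, at B3LYP-D3(BJ)/def2-SVP, the barrier counted from the complex of the two partners; 0.5 kcal/mol or less counts as about the same. For the step itself, the calculation arrives at a barrier of 2.5 kcal/mol in the gas phase. The conductor-like model raises the barrier by 1.3 kcal/mol in acetonitrile and raises it by 0.7 kcal/mol in toluene. SMD raises the barrier by 1.5 kcal/mol in acetonitrile and raises it by 0.9 kcal/mol in toluene. The conductor-like model and SMD lie within 0.5 kcal/mol of each other in the barrier, for each solvent. By charge is meant the IAO charge. The labelled atoms are, as drawn, C5, N6 and S4 of the nitrile sulfide and C7 and C9 of the alkene: C5-C9 and S4-C7 form at them, C5-N6 drops from a triple to a double bond, and C9-C7 drops to a single bond. Signs aside, the labelled atoms bear about as much charge at the transition state as at the reactant end of the path. In every 100 steps computed alike whose labelled atoms bear about as much charge, signs aside, at the transition state, acetonitrile in the conductor-like model lowers the barrier in 51, raises it in 16 and leaves it about the same in 33: this step belongs to the 16 with the higher barrier; in SMD acetonitrile raises this step's barrier.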